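What does each level of theory give for the barrier and the reaction energy of this step, and what is its shift against the level of the geometry?

In `C[C:2](C)=[CH:1]c1c(F)c(F)c(F)c(F)c1F`, C2 carries two methyl groups, and C1 carries one hydrogen and a pentafluorophenyl ring. In `[CH:4]#[N+:9][S-:5]`, C4 carries one hydrogen, and N9 stands between C4 and S5, with a formal positive charge on N9 and a formal negative charge on S5. The reaction as drawn is `[CH:4]#[N+:9][S-:5].C[C:2](C)=[CH:1]c1c(F)c(F)c(F)c(F)c1F>>C[C:2]1(C)[S:5][N:9]=[CH:4][C@@H:1]1c1c(F)c(F)c(F)c(F)c1F`. Two bonds form, C4-C1 and S5-C2, and C1-C2 drops to a single bond. C4-N9, drawn triple on the left, is drawn double on the right. The product holds a five-membered ring of C2, S5, N9, C4 and C1, with the two methyl groups on C2 and the pentafluorophenyl ring on C1. The step drawn here, read from left to right, is a 1,3-dipolar cycloaddition of a nitrile sulfide to an alkene.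

The saddle point and the minima on both sides were optimised at B3LYP-D3(BJ)/def2-SVP, in gas phase; each other level is a single point on those geometries. Two questions stand open. How high is the barrier at the level of the geometry, and what reaction energy goes with it? How far does each single point shift the barrier?

The level is B3LYP-D3(BJ)/def2-SVP in the gas phase and the energies are given in electronic energy, unless something else is named; a barrier is counted from the separated molecules. For the step as drawn, the calculation arrives at a barrier in electronic energy above the separated molecules at B3LYP-D3(BJ)/def2-SVP in the gas phase that comes to 6.0 kcal/mol. Between its two sides stands a reaction energy of -43.1 kcal/mol in electronic energy between the separate, relaxed molecules of the two sides at B3LYP-D3(BJ)/def2-SVP in the gas phase.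

Now the single points, one functional after another, each with its basis sets in turn. What does M06-2X/6-31G(d) give? This step has a barrier in electronic energy above the separated molecules at M06-2X/6-31G(d)//B3LYP-D3(BJ)/def2-SVP in the gas phase that comes to 10.6 kcal/mol. With it comes a reaction energy of -48.3 kcal/mol in electronic energy between the separate, relaxed molecules of the two sides at M06-2X/6-31G(d)//B3LYP-D3(BJ)/def2-SVP in the gas phase. Set against B3LYP-D3(BJ)/def2-SVP, M06-2X/6-31G(d)//B3LYP-D3(BJ)/def2-SVP raises the barrier, counted from the separated molecules, by 4.6 kcal/mol, both in electronic energy in the gas phase.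

And M06-2X/6-311+G(d,p)? On the same geometries the step carries a barrier in electronic energy above the separated molecules at M06-2X/6-311+G(d,p)//B3LYP-D3(BJ)/def2-SVP in the gas phase that comes to 11.2 kcal/mol. The two sides are parted by a reaction energy of -45.6 kcal/mol in electronic energy between the separate, relaxed molecules of the two sides at M06-2X/6-311+G(d,p)//B3LYP-D3(BJ)/def2-SVP in the gas phase. Set against B3LYP-D3(BJ)/def2-SVP, M06-2X/6-311+G(d,p)//B3LYP-D3(BJ)/def2-SVP raises the barrier, counted from the separated molecules, by 5.2 kcal/mol, both in electronic energy in the gas phase.

The next functional starts with PBE0-D3(BJ)/def2-SVP. On those geometries the step has a barrier in electronic energy above the separated molecules at PBE0-D3(BJ)/def2-SVP//B3LYP-D3(BJ)/def2-SVP in the gas phase that comes to 5.6 kcal/mol. The step as a whole comes with a reaction energy of -51.9 kcal/mol in electronic energy between the separate, relaxed molecules of the two sides at PBE0-D3(BJ)/def2-SVP//B3LYP-D3(BJ)/def2-SVP in the gas phase. Set against B3LYP-D3(BJ)/def2-SVP, PBE0-D3(BJ)/def2-SVP//B3LYP-D3(BJ)/def2-SVP moves the barrier, counted from the separated molecules, by 0.5 kcal/mol, which counts as about the same, both in electronic energy in the gas phase.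

What changes with PBE0-D3(BJ)/def2-TZVP? Computed on the same geometries is a barrier in electronic energy above the separated molecules at PBE0-D3(BJ)/def2-TZVP//B3LYP-D3(BJ)/def2-SVP in the gas phase that comes to 8.5 kcal/mol. Beside it stands a reaction energy of -49.2 kcal/mol in electronic energy between the separate, relaxed molecules of the two sides at PBE0-D3(BJ)/def2-TZVP//B3LYP-D3(BJ)/def2-SVP in the gas phase. Set against B3LYP-D3(BJ)/def2-SVP, PBE0-D3(BJ)/def2-TZVP//B3LYP-D3(BJ)/def2-SVP raises the barrier, counted from the separated molecules, by 2.5 kcal/mol, both in electronic energy in the gas phase.

One level remains, ωB97X-D/6-311+G(d,p). On those geometries the calculation yields a barrier in electronic energy above the separated molecules at ωB97X-D/6-311+G(d,p)//B3LYP-D3(BJ)/def2-SVP in the gas phase that comes to 12.4 kcal/mol. The two sides stand apart by a reaction energy of -46.8 kcal/mol in electronic energy between the separate, relaxed molecules of the two sides at ωB97X-D/6-311+G(d,p)//B3LYP-D3(BJ)/def2-SVP in the gas phase. Set against B3LYP-D3(BJ)/def2-SVP, ωB97X-D/6-311+G(d,p)//B3LYP-D3(BJ)/def2-SVP raises the barrier, counted from the separated molecules, by 6.4 kcal/mol, both in electronic energy in the gas phase.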